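`C[S@:7]([CH2:9][C:4](C=O)=[CH2:2])=[O:1]>>C[S:7][O:1][CH2:2][C:4](C=O)=[CH2:9]`

`C[S@@:7]([CH2:9][C:4](C1CCC1)=[CH2:2])=[O:1]>>C[S:7][O:1][CH2:2][C:4](C1CCC1)=[CH2:9]`

The two reactions drawn here belong to one class: read from left to right, each is a [2,3]-sigmatropic rearrangement of an allylic sulfoxide or selenoxide (the Mislow-Evans type).

Both the formyl member and the cyclobutyl member keep one core: S7 carries a methyl group, the oxygen O1 and the methylene carbon C9. C9 is bonded to C4, and C4 has a double bond to the terminal methylene carbon C2. So read the chain O1, S7, C9, C4, C2 in both molecules.

The bond changes are identical in the two reactions. O1 forms a new bond to C2, and the C9-S7 bond breaks. S7-O1 drops to a single bond, C2-C4 drops to a single bond, and C4-C9 rises to a double bond.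

Only one group differs, and it sits on C4: a formyl group in the formyl member, a cyclobutyl group in the cyclobutyl member. Neither the forming bond nor the breaking bond ends on C4. It stands next to C2 and next to C9, the two carbons where those bonds end.

Each product is an allylic sulfenate ester: S7 keeps its methyl group and now links through O1 to C2, C9 is the terminal methylene carbon, and the varied group remains on C4.

For either member a barrier is the height above the reactant at its lowest located minimum; which barrier is the lower is said only for gaps over 1.0 kcal/mol; every barrier below is an electronic energy at B3LYP-D3(BJ)/def2-SVP; both media are asked on one set of geometries, optimised in the gas phase.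

The formyl member's barrier stands at 13.2 kcal/mol and the cyclobutyl member's at 16.5 kcal/mol in the gas phase, a gap of 3.3 kcal/mol with the formyl member as the lower.

In a conductor-like polarizable continuum model of acetonitrile one finds a barrier of 15.0 kcal/mol for the formyl member and of 18.7 kcal/mol for the cyclobutyl member: the two lie 3.7 kcal/mol apart, and the formyl member has the lower barrier.

Between the gas phase and the conductor-like model of acetonitrile the two barriers move by +1.8 kcal/mol (the formyl member) and +2.2 kcal/mol (the cyclobutyl member); the cyclobutyl member's barrier less the formyl member's makes a gap of +3.3 kcal/mol before the change and of +3.7 kcal/mol after, a move of 0.4 kcal/mol.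

For the 156 pairs counted in this class, which 125 reactions make up, a gap moves by 0.5 kcal/mol in the median where a barrier moves by 2.8 kcal/mol (sizes alone), and by 1.2 kcal/mol or less in eight pairs of ten; of the 86 pairs whose gap is called in the gas phase, the order is kept in the conductor-like model of acetonitrile by 73, turned round by none and too close to call for 13; this pair is among those counted.

Should a further pair of this class come up, the gap in the gas phase stands for the gap in the conductor-like model of acetonitrile, give or take 1.2 kcal/mol in eight cases of ten; a single barrier is another matter: its median move, 2.8 kcal/mol, is at least twice the gap's, 0.5 kcal/mol; none of these numbers says how accurate the continuum model is.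

Worked on this pair: a move of 0.4 kcal/mol, within the 1.2 kcal/mol that eight of ten keep; the pair's order holds: the formyl member has the lower barrier in the gas phase and in the conductor-like model of acetonitrile.

How often such an estimate holds was counted on some computed cases of the class; for further cases it may hold less often.

Oxidised sulfur needs a larger basis than def2-SVP. Outside that comparison, on the same geometries, the more reliable ωB97M-V/def2-TZVP gives gas-phase barriers of 24.2 kcal/mol for the formyl member and 29.6 kcal/mol for the cyclobutyl member.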